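Pair notes, one change. The diene in both reactions is `Br[c:8]1[cH:4][cH:7]o[cH:1]1`: a five-membered ring with oxygen between C1 and C7, and bromine on C8, the carbon bonded to C1. C4 links C8 to C7 and carries only hydrogen. The nitro member brings `[CH2:3]=[C:5](C)[N+](=O)[O-]` as its alkene, and the formyl member brings `[CH2:3]=[C:5](C)C=O`. In each alkene C3 is the bare methylene end, while C5 carries a methyl group and the group that varies. The change therefore sits directly on an atom that gains a bond.

The two bonds that form are C1-C3 and C7-C5. C5-C3 drops to a single bond, C4-C8 rises to a double bond, and C7-C4 and C8-C1 drop to single bonds. The reacting atoms form a ring of six atoms, exo in both members.

The forecaster reasoned that the barrier would depend mainly on how strongly the alkene pulls electron density out of the forming bonds. The forecaster thought that the nitro group would withdraw by induction and by conjugation, and that the formyl group would do the same more weakly. It reasoned that a slight twist of the nitro group beside the methyl could blunt that advantage. The forecaster expected the lower barrier for the nitro member and guessed the size of the gap as well.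

Unless something else is named, an energy here is an electronic energy at ωB97M-V/def2-TZVP on geometries from B3LYP-D3(BJ)/def2-SVP in the gas phase, and a barrier is counted from the separated molecules. The blind forecast that the nitro member would have the lower barrier holds: the barrier in electronic energy above the separated molecules at ωB97M-V/def2-TZVP//B3LYP-D3(BJ)/def2-SVP in the gas phase for the nitro member, 17.8 kcal/mol, is lower than that for the formyl member, 20.6 kcal/mol. On the size of the gap, the blind forecast of 2.5 kcal/mol for the gap by which the nitro member would lie below the other, both barriers taken in electronic energy above the separated molecules at ωB97M-V/def2-TZVP//B3LYP-D3(BJ)/def2-SVP in the gas phase, came out 0.3 kcal/mol too small, which counts as a hit. The barrier in electronic energy above the separated molecules at ωB97M-V/def2-TZVP//B3LYP-D3(BJ)/def2-SVP in the gas phase of the nitro member lies 2.8 kcal/mol below that of the formyl member.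

Now the two transition states, one bond at a time. By bond order is meant the Wiberg bond order in the IAO basis, by charge the IAO charge, at B3LYP-D3(BJ)/def2-SVP. The varied group stands on C5. The bond to ask about next is C7-C5, the new bond at that carbon. In the optimised structures, C7-C5 at the transition state of the nitro member, 2.43 Å, is shorter than that bond at the transition state of the formyl member, 2.58 Å. Then the other new bond, at the methylene end: C1-C3 at the transition state of the nitro member, 1.92 Å, is longer than that bond at the transition state of the formyl member, 1.88 Å.

Each member also has its own balance between these two bonds. For the nitro member, at the transition state of the nitro member, C7-C5 is less advanced than C1-C3. The formyl member gives the matching statement: at the transition state of the formyl member, C7-C5 is less advanced than C1-C3. As for the position along the path, the transition state is central in both members.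

Back to the carbon that carries the change: the charge on C5 at the transition state of the formyl member, -0.07 e, is more negative than that at the transition state of the nitro member, 0.01 e. The other reacting carbons come next, and the two members are about the same in the charge on C7, the charge on C1 and the charge on C3, all at the transition state.

Next comes the end of the step, where the reaction energy in electronic energy between the separate, relaxed molecules of the two sides at ωB97M-V/def2-TZVP//B3LYP-D3(BJ)/def2-SVP in the gas phase for the formyl member, -13.1 kcal/mol, is higher than that for the nitro member, -17.7 kcal/mol.

Does the C7-C5 distance at the transition state go along with the barrier here?

In this pair the lower barrier in electronic energy above the separated molecules at ωB97M-V/def2-TZVP//B3LYP-D3(BJ)/def2-SVP in the gas phase goes with the shorter C7-C5 distance at the transition state.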